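The bonds to be made in `[Cl:9][C:7][Cl:8].CN(C)C(=O)[C:6]#[C:3]C(F)(F)F>>CN(C)C(=O)[C:6]1=[C:3](C(F)(F)F)[C@:7]1([Cl:9])[Cl:8]` are C7-C6 and C7-C3, both from the same carbon, and the bond whose drawn order changes is C6-C3. The step drawn here, read from left to right, is an addition of a singlet carbene to an alkyne (a cyclopropene forms).

The carbene `[Cl:9][C:7][Cl:8]` is a single carbon, C7, bonded to two chlorine atoms, Cl8 and Cl9, and to nothing else, so C7 starts with two neighbours. The alkyne `CN(C)C(=O)[C:6]#[C:3]C(F)(F)F` supplies C6 and C3, joined by a triple bond. Neither of these two carbons bears a hydrogen atom. C6 bears a dimethylamide group: the carbonyl carbon is attached directly to C6, and that carbon holds the carbonyl oxygen and a nitrogen atom with two methyl groups. C3 bears a trifluoromethyl group, whose carbon holds three fluorine atoms. The two ends of the triple bond therefore carry different groups, and the new bonds C7-C6 and C7-C3 join C7 to two different carbons.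

Reading across the arrow, C7 forms a new bond to C6 and a new bond to C3 in the same step. C6-C3 drops to a double bond. As drawn, no bond breaks, and Cl8 and Cl9 stay on C7 through single bonds on both sides of the arrow. C7 thus ends with four neighbours: two chlorine atoms and two carbon atoms. C6 and C3 each gain one neighbour, the same atom C7. Every atom of the two reactants appears in the product, and no further fragment is drawn. The product `CN(C)C(=O)[C:6]1=[C:3](C(F)(F)F)[C:7]1([Cl:9])[Cl:8]` holds a three-membered ring made of C3, C6 and C7. The double bond C6-C3 lies in this ring, and C7 is the ring atom that carries the two chlorine atoms. The dimethylamide group remains on C6, and the trifluoromethyl group remains on C3.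

Energies are electronic, at B3LYP-D3(BJ)/def2-SVP in the gas phase, counted from the complex of the two partners; how far a bond has come means the share made of its change in Wiberg bond order between the path's two ends. This step's barrier is 1.4 kcal/mol and its reaction energy -65.3 kcal/mol. At the saddle point C7-C6 measures 2.76 Å (bond order 0.13) and C7-C3 measures 2.35 Å (bond order 0.17). 14%: so far, on the mean, the two forming bonds have come at the saddle point; over 141 steps of the class, computed alike, the median is 26%, and the middle eight tenths run from 19% to 36%: this step lies under the lower end of that span. Cut in two at their median reaction energy, -64.2 kcal/mol, these steps part so: the more downhill half has its saddle points at a median of 25%, the other half at 31%: in this class the bonds have come less far at the saddle points of the more downhill steps; this step is of the more downhill half. Beside two other classes computed alike, from the most downhill on, each with its median reaction energy and the median of how far the bonds have come at its saddle points: this step's own class, 141 steps: -64.2 kcal/mol, 26%; 60 steps of the kind a 1,3-dipolar cycloaddition of a nitrone to a nitrile: -16.6 kcal/mol, 40%; 110 steps of the kind a Chugaev elimination: +5.0 kcal/mol, 46%. In this step's class the bonds have come within 10 points of the class's median in eight of ten or more of the steps: so much to allow for on a next step of the class; less far the more downhill that next step is.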